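`[CH2:9]=[CH:7][CH:4]=[CH2:3].C1CC1[CH:5]=[O:6]`

Both reactions join the same aldehyde, `[O:6]=[CH:5]C1CC1`, to a diene. In both, the carbonyl carbon C5 bonds to the methylene end C9, the carbonyl oxygen O6 bonds to the other end C3, and a ring of six atoms closes, with the cyclopropyl group staying on C5. C9-C5 forms and C3-O6 forms. C7-C4 rises to a double bond, while C9-C7 drops to a single bond, C4-C3 drops to a single bond and C5-O6 drops to a single bond.

One thing differs: the group on C3. In the hydrogen member, `[CH2:9]=[CH:7][CH:4]=[CH2:3]`, C3 is a plain methylene end; in the cyano member, `[CH2:9]=[CH:7]/[CH:4]=[CH:3]/C#N`, it carries a cyano group. That group sits directly on an atom that gains a bond. What does it do to the barrier? Does the change show at C3-O6, on its own carbon, or does it reach C9-C5 at the other end of the diene? What charge do those two end carbons carry?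

The energies come first. Unless something else is named, an energy here is an electronic energy at ωB97M-V/def2-TZVP on geometries from B3LYP-D3(BJ)/def2-SVP in the gas phase, and a barrier is counted from the separated molecules. In the calculation, from the hydrogen member to the cyano member the barrier in electronic energy above the separated molecules at ωB97M-V/def2-TZVP//B3LYP-D3(BJ)/def2-SVP in the gas phase goes up by 2.1 kcal/mol, from 30.1 kcal/mol to 32.2 kcal/mol.

In each member the reacting atoms form a ring of six atoms at the saddle point, with an exo shape. The bond orders are of Wiberg's kind, in the IAO basis and the charges are IAO charges, at B3LYP-D3(BJ)/def2-SVP. The transition state is central in both members.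

The cyano group stands on C3. The bond to look at next is C3-O6. C3-O6 at the transition state of the cyano member, 2.03 Å, is longer than that bond at the transition state of the hydrogen member, 1.99 Å. And what of C9-C5, at the other end of the diene? C9-C5 at the transition state of the cyano member, 1.98 Å, is shorter than that bond at the transition state of the hydrogen member, 2.08 Å.

The charges come next. On the carbon that bears the group, the charge on C3 at the transition state of the cyano member, -0.04 e, is more positive than that at the transition state of the hydrogen member, -0.12 e. At the methylene end of the diene, the charge on C9 at the transition state of the hydrogen member, -0.30 e, is more negative than that at the transition state of the cyano member, -0.27 e. At the carbonyl group, the two members are about the same in the charge on C5 and the charge on O6, all at the transition state.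

Where does the step end? On the product side, the reaction energy in electronic energy between the separate, relaxed molecules of the two sides at ωB97M-V/def2-TZVP//B3LYP-D3(BJ)/def2-SVP in the gas phase for the cyano member, -20.5 kcal/mol, is higher than that for the hydrogen member, -24.1 kcal/mol. A second pair of barriers comes from the method of the geometries, where the barrier in electronic energy above the separated molecules at B3LYP-D3(BJ)/def2-SVP in the gas phase for the cyano member, 28.2 kcal/mol, is higher than that for the hydrogen member, 25.4 kcal/mol.

Does the C9-C5 distance at the transition state go along with the barrier here?

In this pair the lower barrier in electronic energy above the separated molecules at ωB97M-V/def2-TZVP//B3LYP-D3(BJ)/def2-SVP in the gas phase goes with the longer C9-C5 distance at the transition state.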